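Question: for the step below, what does "the barrier" stand for, and which numbers can it take?

The step is drawn as `c1c(-c2c(scc2)/[CH:2]=[N:5]/c2ccc(cc2)F)c(ccc1)F.[OH:6][C:10]([C@@H]1CCC[N:4]1/[CH:8]=[CH:7]/C)=O>>C1CC[C@@H]([C:10]([O-:6])=O)/[N+:4]1=[CH:8]/[C@H:7]([C@H:2](c1c(-c2c(F)cccc2)ccs1)[NH:5]c1ccc(cc1)F)C`.

C2 carries a hydrogen and a thiophene ring, and that ring bears a fluorophenyl group. N5, double-bonded to C2, carries a second fluorophenyl group. C7 carries a methyl group and is double-bonded to C8, and C8 sits on N4, the nitrogen of the proline ring. The carboxylic acid group on that ring holds O6, which bears H6.

In kind, the step is an addition of a proline enamine to an imine.

Between the two sides, C2-C7 forms, N5-H6 forms and H6-O6 breaks. C8-C7 falls to a single bond, N5-C2 turns into a single bond and N4-C8 rises to a double bond. The product carries a positive charge on N4 and a negative charge on O6.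

How high is the saddle point of this step? In which kind of energy is its height quoted, and from which zero?

For all that comes next, the measure is gas-phase electronic energy, from the separate molecules, unless noted. Behind structures and energies stands a neural network potential named OrbMol v2. The calculation gives the step a 4.5 kcal/mol barrier in electronic energy above the separated molecules. The path was traced from a single initial conformer.

What does the kind of energy change? The barrier measured from the separated molecules goes up by 16.9 kcal/mol when free energy (low modes treated after Grimme, 298 K, 1 atm) takes the place of electronic energy. The computed step then has a 21.4 kcal/mol barrier in free energy above the separated molecules. The treatment of low modes after Grimme gives each vibration an entropy between that of a harmonic oscillator and that of a free rotor, closer to the rotor the softer the vibration, while zero-point energy and enthalpy stay harmonic.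

From where is the barrier counted? Two partners offer two zeros: the molecules apart, and the minimum that they form with each other. The second zero gives the step an 18.3 kcal/mol barrier in electronic energy above the complex of both partners. Put as a gap, from the partners' complex the electronic barrier is 13.8 kcal/mol higher than from the isolated molecules. The computed saddle point also has a 19.8 kcal/mol barrier in free energy above the two partners' complex.

Where does the step lead? The step has a -2.8 kcal/mol reaction energy in electronic energy from the first minimum to the last (from the complex, not from the separated molecules). The potential was trained to match ωB97M-V/def2-TZVPD. The energy of the saddle point was lowered by three tenths of a kcal/mol, to agree with DFT on similar steps.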